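Look at which groups sit next to the reacting atoms, and take the step as drawn: `C[C:8]1=[CH:11][CH2:5][CH:3]=[C:10](c2ncco2)[CH2:9]1>>C[c:8]1[cH:11][cH:5][cH:3][c:10](-c2ncco2)[cH:9]1.[H][H]`. As drawn, from left to right, this step is a loss of dihydrogen from a cyclohexa-1,4-diene to an arene. What is the molecule on the left? It is a six-membered carbon ring with the double bonds C11-C8 and C10-C3, and the methylene carbons C5 and C9 lie between them, one on either side. Which groups flank those carbons? C9 stands between C8, which carries a methyl group, and C10, which carries an oxazole ring joined through the carbon between its nitrogen and its oxygen. C5 stands between C11 and C3, and each of these bears one hydrogen and no other group. What is on the right? You get two molecules: dihydrogen, and a benzene ring with the methyl group on C8 and the oxazole ring on C10, C9 lying between them. Which bonds are gone? H5-C5 and C9-H9 break, one at each methylene carbon. What is new? H5-H9 forms, the bond of dihydrogen. And in the ring? C5-C11, C5-C3, C8-C9 and C9-C10 gain double-bond character, while C11-C8 and C10-C3, double as drawn, become bonds of the benzene ring. One set of geometries, optimised at B3LYP-D3(BJ)/def2-SVP, serves both levels; all energies are electronic energies in the gas phase; each reaction energy is taken between the separate, relaxed molecules of the two sides. The reaction energy of this step is 0.8 kcal/mol at B3LYP-D3(BJ)/def2-SVP, -1.1 kcal/mol at B3LYP-D3(BJ)/def2-TZVP; that is a shift of -1.9 kcal/mol; the reaction energy's sign turns between the two levels. For this class (117 counted steps), the shift has a median of -1.9 kcal/mol, eight of ten from -2.1 kcal/mol to -1.6 kcal/mol; this step is among those counted and lies inside that span. For a further step of this class, the estimate of the reaction energy at B3LYP-D3(BJ)/def2-TZVP is the value at B3LYP-D3(BJ)/def2-SVP less 1.9 kcal/mol; 0.3 kcal/mol is the margin, as far as that span reaches from the median; such a margin covers the move from one level to the other and says nothing of the error left at the second. Worked on this step, 0.8 kcal/mol less 1.9 kcal/mol makes -1.1 kcal/mol: the value at B3LYP-D3(BJ)/def2-TZVP, to the tenth. On the same geometries the more reliable ωB97M-V/def2-TZVP gives this step a reaction energy of +3.5 kcal/mol. In electronic energy the step is therefore uphill, not downhill.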